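Exam question: in `C[N-:3][N+:6]#[C:4]C(F)(F)F.CC(=O)[C:2](C)=[CH2:7]>>CC(=O)[C@@:2]1(C)[C:4](C(F)(F)F)=[N:6][N:3](C)[CH2:7]1`, what is each molecule on the two sides, and which bonds are new and which are gone?

The ring in which the bonds change has five atoms: C2, C7, N3, N6 and C4. As drawn, from left to right, this step is a 1,3-dipolar cycloaddition of a nitrile imine to an alkene. The nitrile imine is `C[N-:3][N+:6]#[C:4]C(F)(F)F`, an open chain of C4, N6 and N3 with a triple bond C4-N6, a formal positive charge on N6 and a formal negative charge on N3. A trifluoromethyl group sits on C4, and a methyl group sits on N3. The alkene is `[CH2:7]=[C:2](C)C(C)=O`, a ketone with its double bond C2-C7 next to the carbonyl group. C7 is a methylene end, while C2 carries a methyl group and the acetyl group. The product side holds one molecule, `CC(=O)[C@:2]1(C)[CH2:7][N:3](C)[N:6]=[C:4]1C(F)(F)F`, a five-membered ring with two adjacent nitrogen atoms and no formal charges. Two bonds form: C4-C2 joins the carbon end of the chain to the substituted alkene carbon, and N3-C7 joins the nitrogen end to the methylene end. C4-N6 drops from a triple to a double bond, and C2-C7 drops to a single bond. C2 is now a stereocentre, drawn in one configuration.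

Both reaction energies are differences between the separate, relaxed molecules of the two sides, product side less reactant side; the geometries, the harmonic frequencies and the energies all come from one level, B3LYP-D3(BJ)/def2-SVP in the gas phase; the class is one in which two molecules become one. This step has an electronic reaction energy of -67.3 kcal/mol; with zero-point energy it stands at -62.5 kcal/mol: a correction of +4.8 kcal/mol. The correction is a change in zero-point energy, the energy that every vibration keeps even at absolute zero: two molecules end as one, so free motion has turned into further vibrations, and the product side holds more zero-point energy. Across all classes, over 22,029 computed steps in which two molecules become one (none larger than 28 non-hydrogen atoms), the corrections centre on a median of +4.5 kcal/mol, with four in five between +3.4 kcal/mol and +5.6 kcal/mol; for a similar step of a class not counted here: add 4.5 kcal/mol to its electronic reaction energy; margin 1.1 kcal/mol. That margin comes from the classes counted, most of them cycloadditions, and holds less often outside them. Narrowed to this class (324 counted steps) the median correction is +5.7 kcal/mol and four in five fall between +4.5 kcal/mol and +6.3 kcal/mol; this step lies inside that range. For a further step of the class: add 5.7 kcal/mol to its electronic reaction energy to obtain the one with zero-point energy; margin 1.2 kcal/mol, as far as that range reaches from the median; such a margin covers the correction alone and says nothing of how accurate either reaction energy is. For this step the count of molecules alone leads to -62.8 kcal/mol, the calculation to -62.5 kcal/mol: a gap of 0.3 kcal/mol, inside the count's margin of 1.1 kcal/mol. By the class's rule the estimate is -67.3 kcal/mol plus 5.7 kcal/mol, or -61.6 kcal/mol: a gap of 0.9 kcal/mol to the computed -62.5 kcal/mol, inside that rule's margin of 1.2 kcal/mol; of the two the rule by the count of molecules lands nearer.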